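The question: how high is the barrier for `[H]/N=[C:9](/C)[N:4]=[C:6]=[CH2:1]>>[H]/N=[C:9](/C)[CH2:1][C:6]#[N:4]`, and what does its transition state look like?

The forecaster pictured C9 migrating from the nitrogen end of the cumulated chain to its terminal carbon. As drawn, C9 carries a methyl group and an imine nitrogen with its hydrogen, and it is bonded to N4. N4 is double-bonded to C6, and C6 is double-bonded to the terminal carbon C1. On the product side, C1 is bonded to both C9 and C6, while C6 and N4 make up a cyano group. C9-C1 forms, C9-N4 breaks, and C1-C6 drops to a single bond. N4-C6 is drawn double on the left and triple on the right.

The forecaster reasoned that the lone pair of the imine nitrogen could engage the empty orbital developing at C9 as it left N4. It reasoned that the shift would therefore have a pseudopericyclic flavour. The forecaster pictured N4, C6, C1 and C9 as a kite-shaped ring of four atoms at the transition state. In that ring the forecaster expected the lone pair of N4 and the pi system of the chain to exchange roles. The forecaster argued that this orbital disconnection would lower the barrier relative to a truly forbidden shift of a carbon. The forecaster expected the ring of four atoms to cost energy all the same, and it expected the passage of C9 over the chain to add to that cost.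

The forecaster judged that the product would be strongly favoured, with a triple bond and a carbon-carbon single bond replacing the cumulated chain and a weaker carbon-nitrogen single bond. It reasoned that this would pull the transition state toward the reactant side. The forecaster argued that one bond would have to be largely broken before the other could engage, and that this would keep the geometry near the middle. The forecaster expected C9-N4 to be stretched beyond its reactant length yet still unsevered. It expected C9-C1 to stand partway to bonding distance. The forecaster thought the methyl group and the imine nitrogen would stabilise the electron-deficient character at C9, and it judged that this would support a balanced transition state. The forecaster concluded with a figure for the barrier, a length for each of C9-C1 and C9-N4, and a central position on the path.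

The calculation now takes over, and energies come next. Unless something else is named, an energy here is an electronic energy at ωB97M-V/def2-TZVP on geometries from B3LYP-D3(BJ)/def2-SVP in the gas phase, and a barrier is counted from the minimum at the reactant end of the path. For the overall step the calculation arrives at a reaction energy in electronic energy between the minima at the two ends of the path at ωB97M-V/def2-TZVP//B3LYP-D3(BJ)/def2-SVP in the gas phase that comes to -22.0 kcal/mol. The climb to the saddle point is the next matter. With the saddle point and the minima on both sides kept as optimised at B3LYP-D3(BJ)/def2-SVP, the barrier in electronic energy above the minimum at the reactant end of the path in the gas phase comes to 59.5 kcal/mol at B3LYP-D3(BJ)/def2-SVP, 58.2 kcal/mol at M06-2X/def2-TZVP and 58.5 kcal/mol at ωB97M-V/def2-TZVP. On the height of that climb, the blind forecast of 32.0 kcal/mol for the barrier in electronic energy above the minimum at the reactant end of the path at ωB97M-V/def2-TZVP//B3LYP-D3(BJ)/def2-SVP in the gas phase lies 26.5 kcal/mol under the calculated value.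

The geometry of the saddle point comes after the energies. This structure has a single imaginary frequency of 631i cm-1. Of the stretching of the two forming and breaking bonds in the imaginary mode, C9-N4 makes up 60%. The breaking bond begins with a C9-N4 distance of 1.43 Å at the reactant end of the path, and the optimised saddle point has a C9-N4 distance of 2.19 Å at the transition state. As to that distance, the forecast of 1.80 Å for C9-N4 is 0.39 Å shorter than the calculated value. The forming bond ends with a C9-C1 distance of 1.54 Å at the product end of the path, and the saddle point has a C9-C1 distance of 2.44 Å at the transition state. The forecast of 2.15 Å for C9-C1 is 0.29 Å shorter than the calculated value.

Electrons are the remaining matter. The charges are IAO charges and the bond orders are of Wiberg's kind, in the IAO basis, at B3LYP-D3(BJ)/def2-SVP. The charges on the migrating carbon run from a charge of 0.27 e on C9 at the reactant end of the path to a charge of 0.36 e on C9 at the transition state. On the nitrogen they run from a charge of -0.26 e on N4 at the reactant end of the path to a charge of -0.37 e on N4 at the transition state. On the terminal carbon they run from a charge of -0.44 e on C1 at the reactant end of the path to a charge of -0.53 e on C1 at the transition state. In the two bonds that are made and broken, the saddle point carries a bond order of 0.20 for C9-C1 and a bond order of 0.21 for C9-N4. In the chain it carries a bond order of 2.33 for N4-C6 and a bond order of 1.36 for C1-C6. The path has a single stage, and at the transition state, C9-C1 is less advanced than C9-N4. C9-C1 stands at 18% of its change in bond order at the transition state, and C9-N4 stands at 81% of its change in bond order. On average the two forming and breaking bonds stand at 50% of their change in bond order. The blind forecast that the transition state would be central holds: the saddle point is central.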